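Start with nothing but the drawing: `CCOc1cccc(-[n:8]2[n:5][n:3][c:2](C)[n:7]2)c1>>CCOc1cccc([N-:8][N+:7]#[C:2]C)c1.[N:5]#[N:3]`. What comes to mind first? The forecaster thought that opening this ring would cost a lot of enthalpy. As drawn, from left to right, this step is a loss of dinitrogen from a 2,5-disubstituted tetrazole to a nitrile imine.

Read the left side with care before you go on. You have a five-membered ring of four nitrogens and one carbon. Walk round it and you meet N8, N5, N3, C2 and N7. C2 carries the methyl group. N8 carries a benzene ring, and that ring has an ethoxy group in the meta position. Now read the right side. C2-N3 breaks and N8-N5 breaks. N5 and N3 leave as dinitrogen. N8, N7 and C2 remain as an open chain, with the aryl ring on one end and the methyl group on the other.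

What would you say about the cost from here? The forecaster reasoned that the forming triple bond in dinitrogen would repay part of it. The forecaster judged the height of the barrier from that balance.

And the geometry at the top? The forecaster reasoned that the aryl group on N8 would spread the negative charge building on that atom. That should let N8-N5 stretch further. The methyl group on C2 was thought to give only weak help to the positive charge developing there, so C2-N3 should stay the shorter of the two. The forecaster expected both bonds to be stretched well beyond their ring values and to be far from separated. The forecaster concluded that the transition state would stand in the middle of the path.

Now you can set the calculation against all this, one item at a time. The optimised saddle point has a single imaginary frequency of 439i cm-1. Take C2-N3. The ring begins with C2-N3 at 1.36 Å at the reactant end of the path, and the saddle point has C2-N3 at 1.78 Å at the transition state. The forecast of 1.95 Å for C2-N3 was 0.17 Å too long.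

What of the other breaking bond? The computed ring has N8-N5 at 1.33 Å at the reactant end of the path, and the same saddle point has N8-N5 at 2.18 Å at the transition state. Concerning this bond, the forecast of 2.10 Å for N8-N5 was 0.08 Å too short, which counts as a hit.

How far along is each bond at that point? You can ask it through bond orders. By bond order is meant the Wiberg bond order in the IAO basis, by charge the IAO charge, at B3LYP-D3(BJ)/def2-SVP. In the calculation the two breaking bonds stand with a C2-N3 bond order of 0.54 at the transition state and an N8-N5 bond order of 0.31. Beside them stand a C2-N7 bond order of 1.91 and an N5-N3 bond order of 2.51. C2-N3 has covered 60% of the way to its product bond order, and N8-N5 has covered 76% of the way to its product bond order. On average the two breaking bonds stand at 68% of their change in bond order. And the motion across the top? Of the stretching of the two breaking bonds in the imaginary mode, C2-N3 makes up 87%. Of the stretching of the two breaking bonds in the imaginary mode, N8-N5 makes up 13%. As for where the saddle point stands on the path, the blind forecast that the transition state would be central does not hold: this is a late transition state.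

What remains is the height of the climb. Energies are given in free energy (harmonic, 1 M) at ωB97M-V/def2-TZVP//B3LYP-D3(BJ)/def2-SVP in the gas phase, unless something else is named, and a barrier is counted from the minimum at the reactant end of the path. For the step as a whole the calculation has a reaction energy of 11.0 kcal/mol in free energy (harmonic, 1 M) between the minima at the two ends of the path at ωB97M-V/def2-TZVP//B3LYP-D3(BJ)/def2-SVP in the gas phase.

Does a continuum medium move the barrier? Going from the gas phase to the SMD (solvation model based on density) continuum model of acetonitrile at B3LYP-D3(BJ)/def2-SVP, in electronic energy, raises the barrier, counted from the minimum at the reactant end of the path, by 1.4 kcal/mol. Going from the gas phase to the SMD (solvation model based on density) continuum model of toluene at B3LYP-D3(BJ)/def2-SVP, in electronic energy, raises the barrier, counted from the minimum at the reactant end of the path, by 1.2 kcal/mol. With the other continuum model, going from the gas phase to a conductor-like polarizable continuum model of acetonitrile at B3LYP-D3(BJ)/def2-SVP, in electronic energy, moves the barrier, counted from the minimum at the reactant end of the path, by 0.6 kcal/mol, which counts as about the same. Going from the gas phase to a conductor-like polarizable continuum model of toluene at B3LYP-D3(BJ)/def2-SVP, in electronic energy, moves the barrier, counted from the minimum at the reactant end of the path, by 0.5 kcal/mol, which counts as about the same.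

Now the barrier itself, from one method to the next. With the saddle point and the minima on both sides kept as optimised at B3LYP-D3(BJ)/def2-SVP, the barrier in free energy (harmonic, 1 M) above the minimum at the reactant end of the path in the gas phase comes to 35.4 kcal/mol at B3LYP-D3(BJ)/def2-SVP, 34.6 kcal/mol at B3LYP/6-31G(d), 34.7 kcal/mol at B3LYP-D3(BJ)/6-31G(d), 41.6 kcal/mol at PBE0-D3(BJ)/def2-TZVP and 42.8 kcal/mol at ωB97M-V/def2-TZVP. The blind forecast of 38.0 kcal/mol for the barrier in free energy (harmonic, 1 M) above the minimum at the reactant end of the path at ωB97M-V/def2-TZVP//B3LYP-D3(BJ)/def2-SVP in the gas phase was 4.8 kcal/mol too low.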